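The step `COC[N:6]=[N+:9]=[N-:4].COC[CH:7]=[C:1](C)C>>COC[N:6]1[N:9]=[N:4][C:1](C)(C)[C@H:7]1COC` needs two new bonds, N6-C7 and N4-C1, and the drawing marks none that breaks. C7-C1 drops to a single bond in the same step. N6-N9 drops to a single bond as well. N6 carries a methoxymethyl group and is joined to C7, which carries the other methoxymethyl group. The terminal nitrogen N4 is joined to C1, the carbon with two methyl groups. The ring of the product has five atoms: N6, N9, N4, C1 and C7.

The step drawn here, read from left to right, is a 1,3-dipolar cycloaddition of an azide to an alkene.

At the saddle point the reacting atoms N6, N9, N4, C1 and C7 form a ring. That saddle point and the minima on both sides were optimised at B3LYP-D3(BJ)/def2-SVP in the gas phase, and each other level in this discussion is a single-point energy on those structures. How high is the barrier at each level? How far does the number differ from one level to the next while the structures stay fixed? What does the reaction energy come to at those same levels?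

The setting, unless another is named: electronic energy, B3LYP-D3(BJ)/def2-SVP, the gas phase, with a barrier measured from the separated molecules.

Three other levels are at hand, and their shifts come ahead of the barriers themselves. One of the three stands alone in its functional, and the other two share a functional and differ in basis set. For the level that stands alone, going from B3LYP-D3(BJ)/def2-SVP to B3LYP/6-31G(d)//B3LYP-D3(BJ)/def2-SVP, in electronic energy in the gas phase, raises the barrier, counted from the separated molecules, by 9.5 kcal/mol (this shift includes the effect of dropping the dispersion correction). The pair comes next, one basis set after the other. For the first of the pair, going from B3LYP-D3(BJ)/def2-SVP to ωB97X-D/6-311+G(d,p)//B3LYP-D3(BJ)/def2-SVP, in electronic energy in the gas phase, raises the barrier, counted from the separated molecules, by 6.9 kcal/mol. For the second, going from B3LYP-D3(BJ)/def2-SVP to ωB97X-D/def2-TZVP//B3LYP-D3(BJ)/def2-SVP, in electronic energy in the gas phase, raises the barrier, counted from the separated molecules, by 10.3 kcal/mol.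

Now the barriers themselves, in the same order, starting from the level of the geometry. The starting value is a 13.2 kcal/mol barrier above the separated molecules, in electronic energy at B3LYP-D3(BJ)/def2-SVP in the gas phase. The calculation then gives a 22.7 kcal/mol barrier above the separated molecules, in electronic energy at B3LYP/6-31G(d)//B3LYP-D3(BJ)/def2-SVP in the gas phase. Next in the order comes a 20.1 kcal/mol barrier above the separated molecules, in electronic energy at ωB97X-D/6-311+G(d,p)//B3LYP-D3(BJ)/def2-SVP in the gas phase. The series closes with a 23.5 kcal/mol barrier above the separated molecules, in electronic energy at ωB97X-D/def2-TZVP//B3LYP-D3(BJ)/def2-SVP in the gas phase.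

The product side is the remaining question, taken in the same order of levels. The series opens with a -32.8 kcal/mol reaction energy between the separate, relaxed molecules of the two sides, in electronic energy at B3LYP-D3(BJ)/def2-SVP in the gas phase. Beside it stands a -23.5 kcal/mol reaction energy between the separate, relaxed molecules of the two sides, in electronic energy at B3LYP/6-31G(d)//B3LYP-D3(BJ)/def2-SVP in the gas phase. The pair sharing a functional starts with a -35.3 kcal/mol reaction energy between the separate, relaxed molecules of the two sides, in electronic energy at ωB97X-D/6-311+G(d,p)//B3LYP-D3(BJ)/def2-SVP in the gas phase. Its second member has a -31.1 kcal/mol reaction energy between the separate, relaxed molecules of the two sides, in electronic energy at ωB97X-D/def2-TZVP//B3LYP-D3(BJ)/def2-SVP in the gas phase.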